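`CC(=O)N[CH2:7][CH2:2][S@@:1](C)=[O:4]`

The bonds to be made and broken, H7-O4, H7-C7 and C2-S1, belong to the reaction `CC(=O)N[CH2:7][CH2:2][S@@:1](C)=[O:4]>>CC(=O)N[CH:7]=[CH2:2].C[S:1][OH:4]`.

The step drawn here, read from left to right, is a sulfoxide syn elimination.

What is the starting molecule? `CC(=O)N[CH2:7][CH2:2][S@@:1](C)=[O:4]` is one neutral molecule with an acetamide at one end and a sulfoxide at the other, joined by a two-carbon chain. C7 is bonded to the amide nitrogen and bears H7 and a second hydrogen. C2 bears two hydrogens and is bonded to S1. S1 carries a methyl group and O4 in addition to C2, and it is drawn as a stereocentre.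

How are the reacting atoms linked? In the drawn reactant, they lie along one chain of five atoms: H7, C7, C2, S1, O4. The hydrogen that changes partner stands at one end of that chain and the oxygen that receives it at the other.

Which changes does the step make? H7-C7 breaks and H7-O4 forms. C2-S1 breaks, and this cuts the one molecule into two. C7-C2 rises to a double bond, and S1-O4 drops to a single bond. The bond from S1 to its methyl group and the whole acetyl group are carried through as drawn.

What comes out? `[CH2:2]=[CH:7]NC(C)=O` has its new double bond between C7 and C2, with the amide nitrogen and one hydrogen on C7 and two hydrogens on C2. `C[S:1][OH:4]` has its new bond from O4 to H7, and S1 now bears the methyl group and O4.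

Gas phase, electronic energies, barriers from the reactant at its lowest located minimum; the geometries come from B3LYP-D3(BJ)/def2-SVP.

The barrier of this step: 28.6 kcal/mol at B3LYP/def2-SVP; 27.9 kcal/mol at B3LYP-D3(BJ)/def2-SVP; the move, -0.7 kcal/mol. Among the 62 steps of its class computed alike the median move is +0.7 kcal/mol; between -0.3 kcal/mol and +1.4 kcal/mol lie eight of ten: this step lies under the lower end of that span. Add the class's median to a barrier at B3LYP/def2-SVP: in eight of ten or more of these steps the sum lay within 1.0 kcal/mol of the barrier at B3LYP-D3(BJ)/def2-SVP; on a next step of the class allow for as much. This step's own sum, 29.3 kcal/mol, misses its barrier at B3LYP-D3(BJ)/def2-SVP by 1.4 kcal/mol: more than the allowance; without the median added the miss is 0.7 kcal/mol; this step is itself among the 62 steps counted. A basis as small as def2-SVP describes oxidised sulfur poorly. With the geometries unchanged, a better level, ωB97M-V/def2-TZVP, gives this step a barrier of 39.9 kcal/mol.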